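Start with the drawing: `Cl[C:2]([CH:10]=[C:8]=[O:1])=[O:5].Fc1ccc([C:7]#[CH:6])cc1>>Fc1ccc(-[c:7]2[c:8](=[O:1])[cH:10][c:2](Cl)[o:5][cH:6]2)cc1`. In the left-hand molecule C2 carries the chlorine and is double-bonded to O5, and its other neighbour is C10, which bears one hydrogen. C10 is joined to the ketene carbon C8, and C8 is double-bonded to O1. In the alkyne, C7 carries the fluorophenyl ring and C6 carries a hydrogen. Two bonds form, O5-C6 and C8-C7. The product is a six-membered ring with one oxygen in it. As drawn, from left to right, this step is a [4+2] cycloaddition of an alpha-oxoketene with an alkyne to a 4H-pyran-4-one.

The forecaster reasoned that O5, C2, C10 and C8 should act as one electron-poor unit of four atoms. It reasoned that an alkyne should be a poorer partner than an alkene because its pi bond would be stiff. The forecaster expected the electron-poor unit and the very reactive ketene end to bring the barrier back down. The forecaster reasoned that the step should trade a triple bond and the ketene carbon-carbon double bond for two single bonds. It expected the step to run downhill. It thought the lone pair on the ring oxygen should feed the enone part of the new ring and recover much stabilisation.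

How high is the climb? To put numbers on it, note that unless something else is named, an energy here is an electronic energy at ωB97M-V/def2-TZVP on geometries from B3LYP-D3(BJ)/def2-SVP in the gas phase, and a barrier is counted from the separated molecules. The calculation gives a barrier of 27.4 kcal/mol in electronic energy above the separated molecules at ωB97M-V/def2-TZVP//B3LYP-D3(BJ)/def2-SVP in the gas phase. On the height of the climb, the blind forecast of 24.0 kcal/mol for the barrier in electronic energy above the separated molecules at ωB97M-V/def2-TZVP//B3LYP-D3(BJ)/def2-SVP in the gas phase came out 3.4 kcal/mol too low.

From where is that climb counted? Two partners offer two starting points: the separated molecules, and the complex that they form. The second start gives a barrier of 30.6 kcal/mol in electronic energy above the complex of the two partners at ωB97M-V/def2-TZVP//B3LYP-D3(BJ)/def2-SVP in the gas phase. The two starting points can also be compared with the method that made the geometries. Counted from the complex of the two partners the barrier in electronic energy at B3LYP-D3(BJ)/def2-SVP in the gas phase is 4.5 kcal/mol higher than counted from the separated molecules. Keep basis-set superposition in mind: with a double-zeta basis, partners that sit close use each other's basis functions, so the complex and the saddle point both come out a few kcal/mol too low relative to the separated molecules.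

Now keep the geometries as they are and change only the method. With the saddle point and the minima on both sides kept as optimised at B3LYP-D3(BJ)/def2-SVP, the barrier in electronic energy above the separated molecules in the gas phase comes to 20.3 kcal/mol at B3LYP-D3(BJ)/def2-SVP, 24.8 kcal/mol at B3LYP/6-31G(d), 27.2 kcal/mol at ωB97X-D/6-311+G(d,p), 25.0 kcal/mol at ωB97X-D/def2-SVP and 27.4 kcal/mol at ωB97M-V/def2-TZVP. Each of those values can be set against the method that made the geometries. Going from B3LYP-D3(BJ)/def2-SVP to B3LYP/6-31G(d)//B3LYP-D3(BJ)/def2-SVP, in electronic energy in the gas phase, raises the barrier, counted from the separated molecules, by 4.5 kcal/mol. In the same way, going from B3LYP-D3(BJ)/def2-SVP to ωB97X-D/def2-SVP//B3LYP-D3(BJ)/def2-SVP, in electronic energy in the gas phase, raises the barrier, counted from the separated molecules, by 4.7 kcal/mol. Likewise, going from B3LYP-D3(BJ)/def2-SVP to ωB97X-D/6-311+G(d,p)//B3LYP-D3(BJ)/def2-SVP, in electronic energy in the gas phase, raises the barrier, counted from the separated molecules, by 6.9 kcal/mol.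

Where does the step lead? The step has a -41.4 kcal/mol reaction energy in electronic energy between the minima at the two ends of the path at ωB97M-V/def2-TZVP//B3LYP-D3(BJ)/def2-SVP in the gas phase. It also has a -44.6 kcal/mol reaction energy in electronic energy between the minima at the two ends of the path at B3LYP-D3(BJ)/def2-SVP in the gas phase. It shows a -44.6 kcal/mol reaction energy in electronic energy between the separate, relaxed molecules of the two sides at ωB97M-V/def2-TZVP//B3LYP-D3(BJ)/def2-SVP in the gas phase. The blind forecast of -52.0 kcal/mol for the reaction energy in electronic energy between the separate, relaxed molecules of the two sides at ωB97M-V/def2-TZVP//B3LYP-D3(BJ)/def2-SVP in the gas phase came out 7.4 kcal/mol too low.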